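On the left stands a single molecule, `O=[C:9]1[CH2:3][C@@:4](c2cc(F)cc(F)c2)(C(F)(F)F)[O:6]1`, in which C4 carries a trifluoromethyl group and a phenyl ring with fluorine at both meta positions, while the neighbouring C3 is a methylene with two hydrogens and no substituent. On the right stand two molecules, `O=[C:9]=[O:6]` and `Fc1cc(F)cc([C:4](C(F)(F)F)=[CH2:3])c1`. As drawn, from left to right, this step is a loss of carbon dioxide from a beta-lactone ([2+2] cycloreversion to an alkene).

The reactant is built on a four-membered ring of three carbons and one oxygen, and one of those ring carbons is a carbonyl carbon. That carbonyl carbon is C9, bonded to C3 and to the ring oxygen O6, and O6 is bonded in turn to C4. C4 is a quaternary carbon, drawn as a stereocentre with a defined configuration. Two bonds break: C3-C9 and C4-O6. These two bonds share no atom, so the ring comes apart into two separate fragments. No bond joins atoms that were apart on the reactant side: each bond of the product side links atoms already linked in the ring or its substituents. C3-C4 rises to a double bond, and this is the carbon-carbon double bond of the alkene, with C3 as its methylene end. O6-C9 rises to a double bond, and C9 with its two oxygens makes up carbon dioxide. C4 is a doubly bonded carbon in the alkene, and both product molecules are drawn with no stereocentre.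

Both reaction energies are differences between the separate, relaxed molecules of the two sides, product side less reactant side; a single level serves throughout, B3LYP-D3(BJ)/def2-SVP in the gas phase, for geometries and harmonic frequencies too; the class is one in which one molecule becomes two; free energies are for ideal gases at 298.15 K, each species at 1 atm. This step's reaction energy: -10.6 kcal/mol in electronic energy, -23.7 kcal/mol in free energy; the correction is -13.1 kcal/mol. The entropy term alone comes to -11.7 kcal/mol: two molecules move and turn freely where one did, and what was vibration is now free motion; the rest of the correction, -1.4 kcal/mol, is zero-point energy and thermal enthalpy. Class aside, over 8,144 computed steps in which one molecule becomes two, none larger than 24 non-hydrogen atoms, -15.1 kcal/mol is the median correction, and from -17.1 kcal/mol to -13.3 kcal/mol lie four in five; for a similar step of a class not counted here: take 15.1 kcal/mol off its electronic reaction energy; margin 2.0 kcal/mol. That margin comes from the steps counted, most of which lose a small molecule, and does not hold for every class: many steps that split a molecule take off about 18 kcal/mol. Within the class, over 172 counted steps, the correction has its median at -13.4 kcal/mol; -14.3 kcal/mol to -13.1 kcal/mol holds four of five; this step's own correction lies at the upper end of that range. With the class known, take 13.4 kcal/mol off a further step's electronic reaction energy to get the one in free energy, with a margin of 0.9 kcal/mol, as far as that range reaches from the median; neither margin says how accurate a reaction energy is at this level: each measures the spread of the correction. This step by the coarser rule: -25.7 kcal/mol, against -23.7 kcal/mol from the calculation, a gap of 2.0 kcal/mol, inside that rule's margin of 2.0 kcal/mol. The class's rule yields -10.6 kcal/mol less 13.4 kcal/mol, that is -24.0 kcal/mol, and leaves 0.3 kcal/mol to the computed -23.7 kcal/mol: inside the class's margin of 0.9 kcal/mol; the nearer estimate is the class's.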